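`c1cc(C2CC2)[n:5][c:2]([N:7]=[N+:4]=[N-:1])c1`

One bond has to be made, N5-N1, and as drawn none has to be broken. N5 is the ring nitrogen of the pyridine in `c1cc(C2CC2)[n:5][c:2]([N:7]=[N+:4]=[N-:1])c1`, and N1 is the terminal nitrogen of the azido group. Reading along the chain from the ring, C2 carries N7, N7 is joined to N4, and N4 is joined to N1. N4 is the central nitrogen and bears the formal plus charge, while N1 bears the formal minus charge. C2 is bonded to N5, so the new bond closes a ring through N5, C2, N7, N4 and N1.

The starting material carries two groups, one on each of the two carbons bonded to N5. C2 holds the azido group, and the carbon on the other side of N5 holds a cyclopropyl group. The remaining three ring carbons each carry a hydrogen.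

When N5-N1 forms, C2-N7 gains double-bond character in the same step, and N4-N1 stays in place as a ring bond. Nothing leaves the molecule: reactant and product are isomers, and the product is `c1cc(C2CC2)n2nnnc2c1`. It has two fused rings, a six-membered one and a five-membered one that share an edge. The five-membered ring holds four nitrogens and one carbon. The drawn product carries no formal charges.

N5 and C2 are now the two atoms shared by the rings, and N5 has three ring bonds: to C2, to N1 and to the carbon with the cyclopropyl group. That group stays on the same carbon of the six-membered ring, directly beside N5.

For this reaction's class there is a card, counted over 40 reactions that we computed ourselves; as drawn, each is an azide-tetrazole ring closure, and each has a path that joins its two ends; all of them start from a 2-azidopyridine with a group at position 6. The level is ωB97M-V/def2-TZVP//B3LYP-D3(BJ)/def2-SVP in the gas phase, the energies are electronic, and a barrier counts from the minimum at the reactant end of the path. Eight of ten barriers of the card lie between 19.6 kcal/mol and 22.3 kcal/mol; the median is 20.2 kcal/mol. Tried on its own members, each left out in turn, the median of the others misses the calculated barrier by 0.9 kcal/mol on the mean; 88% of these estimates lie within two kcal/mol. Left out in its turn, this reaction is given 20.2 kcal/mol. Calculated, the barrier is 19.9 kcal/mol. This barrier lies inside the span in which eight of ten of the card's barriers lie. At 0.3 kcal/mol too high, the estimate's miss is smaller than the card's mean error of 0.9 kcal/mol. At the saddle point, N5-N1 measures 1.89 Å to 1.98 Å in eight of ten of the card's reactions, 1.96 Å by the card's estimate and 1.98 Å in the calculation. Judged by how far the bond changes have come, the transition state is early.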